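Stand with me at the reactant end of the path, where every bond is still as drawn. The molecule is `[H]/[C-:6]=[O+:3]\[CH:5](N)[CH:9](N)O`. Read it atom by atom. C6 carries one hydrogen and a formal negative charge, and it is drawn with a double bond to O3, which carries the formal positive charge. O3 is bonded on its other side to C5. C5 holds an amino group and is bonded to C9, and C9 holds an amino group and a hydroxyl group.

Now look at where you are going: `N[CH:9](O)[CH:6]1[O:3][CH:5]1N`. What is different? C6, O3 and C5 make a ring of three atoms in the drawn product, an epoxide. To get there the bond C6-C5 forms. But C9 is now attached to C6. So C6-C9 forms as well, and C5-C9 breaks. The C6-O3 bond drops to a single bond. The carbon C9, with its two groups, moves from one carbon neighbour to the other while the ring closes. In the whole reaction, `[H]/[C-:6]=[O+:3]\[CH:5](N)[CH:9](N)O>>N[CH:9](O)[CH:6]1[O:3][CH:5]1N`, the atoms C6, C5 and C9 carry the three bonds that are made and lost, and at the transition state the reacting atoms form a ring of three atoms.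

That leaves you with questions. Where on the path does the transition state lie? How high is it? Do the three bonds change in one stage or in several? And which of them is ahead of which?

Two conventions, then we walk. For everything that follows, the bond orders are of Wiberg's kind, in the IAO basis. And for the energies, unless something else is named, an energy here is an electronic energy at B3LYP-D3(BJ)/def2-SVP in the gas phase, and a barrier is counted from the minimum at the reactant end of the path.

Go to the top of the path and look at the triangle of C6, C5 and C9, with all three distances in view. There, 22% into the stretch of the path in which the bonds change, the electronic energy at B3LYP-D3(BJ)/def2-SVP in the gas phase stands at 57.9 kcal/mol above the minimum at the reactant end of the path; C6-C5 is 1.92 Å long (bond order 0.30), C6-C9 is 2.22 Å long (0.26), C5-C9 is 1.93 Å long (0.53). Is that the saddle point itself? Yes: the transition state comes at 22% of the stretch of the path in which the bonds change. And how does that place rate? Judged by how far the bond changes have come, the transition state is early.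

How high is it, then? The path's own answer is a 57.9 kcal/mol barrier in electronic energy above the minimum at the reactant end of the path at B3LYP-D3(BJ)/def2-SVP in the gas phase. Single points on the same geometries give a 54.5 kcal/mol barrier in electronic energy above the minimum at the reactant end of the path at ωB97M-V/def2-TZVP//B3LYP-D3(BJ)/def2-SVP in the gas phase.

Next, the sequence. Take the bond that breaks and the bond that closes the ring. The calculation finds that along the path C5-C9 changes before C6-C5. And the two new bonds to C6, how do they stand to each other? Here along the path C6-C5 lags behind C6-C9. Are there separate episodes in all this? Along the path the bonds change in one stage.

What remains is the far end of the stretch. Keep your eye on the same three distances, and ask yourself what the ring bond and the bond to the migrated carbon look like there, and where the energy stands against the starting minimum. At that end, 98% into the stretch of the path in which the bonds change, the electronic energy at B3LYP-D3(BJ)/def2-SVP in the gas phase stands at 8.6 kcal/mol below the minimum at the reactant end of the path; C6-C5 is 1.57 Å long (bond order 0.85), C6-C9 is 1.56 Å long (0.95), C5-C9 is 2.42 Å long (0.02).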